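All the forecaster could see were the structures and the list of bonds that change; it saw no number from the calculation. The reaction as drawn is `CCC(=O)[C:6]#[N+:5][S-:7].COC(=O)[C:3]#[C:9]C(F)(F)F>>CCC(=O)[c:6]1[n:5][s:7][c:3](C(=O)OC)[c:9]1C(F)(F)F`. As drawn, from left to right, this step is a 1,3-dipolar cycloaddition of a nitrile sulfide to an alkyne. Partner A is `CCC(=O)[C:6]#[N+:5][S-:7]`, which bears N5, C6 and S7, and partner B is `COC(=O)[C:3]#[C:9]C(F)(F)F`, which bears C3 and C9. In partner A, C6 carries the acyl group and is triply bonded to N5, and N5 bears S7. In partner B, C3 carries the ester group and C9 carries the trifluoromethyl group. Two new bonds must form: C6-C9 and S7-C3. The product is a five-membered ring of one nitrogen, one sulfur and three carbons.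

The forecaster argued that closing this ring should release a lot of energy and that the transition state should therefore come early. It expected both forming bonds to be long at that point. It reasoned that a sulfur-carbon contact would look long even when well developed because of sulfur's large radius. It expected C6-C9 to be the shorter contact at the saddle because a carbon-carbon bond should be intrinsically shorter. The forecaster thought the nitrile sulfide would be a reactive, high-energy dipole with a high-lying occupied orbital on sulfur. It reasoned that the two groups on the alkyne would lower its empty orbital and that the frontier-orbital gap should be small. It also expected the acyl group to reduce that advantage somewhat. From these points the forecaster inferred a figure for the barrier.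

The optimised saddle point has a single imaginary frequency of 225i cm-1, and the path runs in one stage. Along the path S7-C3 and C6-C9 change together. In that motion, C6-C9 makes up 71% of the stretching of the two forming bonds in the imaginary mode, and S7-C3 makes up 29% of the stretching of the two forming bonds in the imaginary mode.

Take the carbon end of the ring closure: the calculation has C6-C9 at 2.52 Å at the transition state. The forecast of 2.30 Å for C6-C9 is 0.22 Å shorter than the calculated value. The sulfur end of the saddle structure has S7-C3 at 2.60 Å. The forecast of 2.62 Å for S7-C3 is 0.02 Å longer than the calculated value and counts as a hit. The finished ring has C6-C9 at 1.44 Å at the product end of the path and S7-C3 at 1.73 Å.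

Now for the energy. Barriers are counted from the separated molecules; unless something else is named they are given in electronic energy, in the gas phase, at ωB97M-V/def2-TZVP//B3LYP-D3(BJ)/def2-SVP. Across the whole step stands a reaction energy in electronic energy between the separate, relaxed molecules of the two sides at ωB97M-V/def2-TZVP//B3LYP-D3(BJ)/def2-SVP in the gas phase that comes to -95.4 kcal/mol. Getting the partners into the saddle geometry has a price. The electronic distortion energy of partner A at B3LYP-D3(BJ)/def2-SVP in the gas phase, 9.7 kcal/mol, and that of partner B, 9.8 kcal/mol, are about the same. Against that price stands an electronic interaction energy of -16.8 kcal/mol between the two distorted partners at the transition state at B3LYP-D3(BJ)/def2-SVP in the gas phase. The 9.7 kcal/mol of electronic energy to distort partner A, the 9.8 kcal/mol of electronic energy to distort partner B and the electronic interaction energy of -16.8 kcal/mol between them add up to the barrier of 2.7 kcal/mol in electronic energy above the separated molecules at B3LYP-D3(BJ)/def2-SVP in the gas phase. The barrier to carry forward is a barrier of 5.3 kcal/mol in electronic energy above the separated molecules at ωB97M-V/def2-TZVP//B3LYP-D3(BJ)/def2-SVP in the gas phase. The blind forecast of 13.0 kcal/mol for the barrier in electronic energy above the separated molecules at ωB97M-V/def2-TZVP//B3LYP-D3(BJ)/def2-SVP in the gas phase lies 7.7 kcal/mol over the calculated value.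

What remains is the electronic state of the saddle. The gap from the HOMO of partner B to the LUMO of partner A at B3LYP-D3(BJ)/def2-SVP, 5.7 eV, is larger than the gap from the HOMO of partner A to the LUMO of partner B at B3LYP-D3(BJ)/def2-SVP, 4.4 eV. The bond orders are of Wiberg's kind, in the IAO basis and the charges are IAO charges, at B3LYP-D3(BJ)/def2-SVP. Partner A has given up 0.14 e of charge at the transition state, and partner B has taken up 0.14 e of charge at the transition state. S7 carries -0.03 e on S7 at the reactant end of the path, and then 0.14 e on S7 at the transition state.

The bonds themselves come last. The two forming bonds show a bond order of 0.15 for C6-C9 and a bond order of 0.22 for S7-C3. The multiple bonds of the partners show a bond order of 2.23 for C6-N5 and a bond order of 2.54 for C9-C3. C6-C9 has covered 13% of the way to its product bond order, and S7-C3 has covered 19% of the way to its product bond order. On average the two forming bonds stand at 16% of their change in bond order. The blind forecast that the transition state would be early holds: this is an early transition state.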